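`[CoH:4]<-1(<-[C-:1]#[O+])(<-[C-]#[O+])(<-[CH2:3]=[CH:5]1c1c(nn(c(c1NCC)=O)C)C)<-[P:6](c1ccccc1)(C)C`

Both sides of this step keep the cobalt atom Co4, the phosphine bonded through P6, the carbonyl ligands and the pyridazinone ring with its ethylamino and methyl groups. Here you see the cobalt hydride with its bound alkene, and the alkyl complex it turns into: `[CoH:4]<-1(<-[C-:1]#[O+])(<-[C-]#[O+])(<-[CH2:3]=[CH:5]1c1c(nn(c(c1NCC)=O)C)C)<-[P:6](c1ccccc1)(C)C>>[Co:4](<-[C-:1]#[O+])(<-[C-]#[O+])([CH2:3][CH2:5]c1c(NCC)c(=O)n(nc1C)C)<-[P:6](c1ccccc1)(C)C`

What sits on the metal? In the starting complex Co4 holds dimethylphenylphosphine and two carbon monoxide ligands, and you also find H4 and the alkene C3-C5 there. What happens to them? What happens here is a hydride shift from cobalt to the inner carbon of a bound alkene. C5-H4 forms, and Co4-H4 and Co4-C5 pass into an agostic contact. At the start the alkene is already lined up with the bond from Co4 to H4. At the start P6 stands opposite H4 on Co4, and at the end it stands beside H4. The coordinates and energies rest on a neural network potential, OrbMol v2; OrbMol v2 approximates ωB97M-V/def2-TZVPD, and a small network trained at this level on like steps corrected energies and geometries alike. The complex was treated as a singlet throughout.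

The forecaster had the drawing, the kind of step, the method and a note on the starting form, and no number. The forecaster reasoned that H4 had to move to C5 while C3 stayed on cobalt as the alkyl carbon. It judged that the ring, with substituents on both sides of its point of attachment, was probably twisted out of the alkene plane, which limited the stabilisation lost with the alkene but slowed hydrogen delivery somewhat. It reasoned that the phosphine opposite H4 made that hydrogen more hydridic, while the carbonyls kept the metal electron-poor enough to activate the alkene. It expected a modest barrier, given the alignment at the start and the ease of hydride migration on first-row metals. It judged the step slightly uphill, with the lost alkene donation and an open site on the metal offset by the new bonds and by an agostic contact from a hydrogen on C5. It pictured the saddle point as a ring of Co4, H4, C5 and C3, with H4 still largely on the metal, Co4-H4 stretched only a little and C5-H4 still long.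

What did the calculation find? Gas-phase electronic energy is meant, counted from the first minimum. The path runs over a saddle point 2.1 kcal/mol above the start. The path began from a single starting conformer. The end lies 7.6 kcal/mol below the start, which leaves a return barrier of 9.7 kcal/mol. The guess of 9.0 kcal/mol for the barrier lay 6.9 kcal/mol too high. The guess for the end minus the start, 3.0 kcal/mol, came out 10.6 kcal/mol too high.

Now follow the hydrogen, as you read the lengths. At the transition state C5-H4 is 1.69 Å, at the end 1.16 Å. The guess of 1.67 Å for C5-H4 at the saddle turned out 0.02 Å too short. Co4-H4 moves from 1.47 Å at the start to 1.49 Å at the transition state and to 1.77 Å at the end. The guess for Co4-H4 at the saddle point, 1.53 Å, proved 0.04 Å too long. At the start Co4-C5 is 2.20 Å, at the transition state 2.15 Å, at the end 2.23 Å. C5-C3 is 1.38 Å at the start, 1.41 Å at the saddle point and 1.51 Å at the end. Co4-C3 runs from 2.06 Å at the saddle point to 1.95 Å at the end. The angle C3-Co4-H4 measures 90° at the saddle, and at the saddle point the angle Co4-H4-C5 comes to 85°. At the start Co4-C1 is 1.76 Å, at the transition state 1.76 Å, at the end 1.78 Å. It is not drawn, but at the end H4 and C5 are still held by Co4, an agostic contact.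

What limits your reading? One barrier of the step, forward or back, lies near the method's error. The electronic energies hold no zero-point energy, and a hydrogen moves in this step. Forms with the ligands rearranged were not computed. No other reactive group of the molecule was tested. Just this one step of the cycle was calculated. The drawing fixed which carbon ends on cobalt, and the calculation did not choose it.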